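The forecaster could see the two structures, the bonds that change, the level, the medium and what was asked. It could see no number of the calculation. The step in question is `CCC(=O)[c:9]1[n:7][n:5][cH:8][n:2][n:1]1.C[C:3](C)=[CH:11][N+](=O)[O-]>>CCC(=O)[C@@:9]12[N:7]=[N:5][C@@H:8]([N:2]=[N:1]1)[C:3](C)(C)[C@@H:11]2[N+](=O)[O-]`.

As drawn, from left to right, this step is a Diels-Alder reaction of an azine with an alkene or allene.

Partner A is `CCC(=O)[c:9]1[n:7][n:5][cH:8][n:2][n:1]1`, which bears N1, N2, N5, N7, C8 and C9, and partner B is `C[C:3](C)=[CH:11][N+](=O)[O-]`, which bears C3 and C11.

What do the drawings demand? Partner A is a six-membered ring of four nitrogens and two carbons, with an acyl group on C9 and a hydrogen on C8. Partner B carries two methyl groups on C3 and a nitro group on C11. Two bonds form, C9-C11 and C8-C3, and they bridge the ring across its two carbons. N1-N2 and N7-N5 rise to double bonds, C11-C3 drops to a single bond, and C9-N1, C9-N7, N2-C8 and N5-C8 drop to single bonds.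

How high should the climb be? The forecaster reasoned that partner A would be an electron-poor diene with C9 and C8 as its termini. It thought the nitro group would leave partner B electron-poor too. It judged the electronic match poor. The acyl group on C9 was thought to help somewhat. The two methyl groups on C3 should supply some electron density. Then the forecaster guessed a single figure for the free-energy barrier.

How should the two new bonds compare? The forecaster mistakenly reasoned that the nitro group would make C11 the electrophilic carbon of the alkene, when in fact that group makes the far carbon, C3, the electrophilic one. On that mistaken premise, it expected C3 to be the nucleophilic end and to engage a ring carbon. On the same premise, C9-C11 would join two electrophilic centres and should lag. C8-C3 should be the more advanced bond and the shorter one. The two methyl groups on C3 were expected to keep that bond from being tighter still.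

What look should the transition state have? The forecaster pictured two distances still short of bonded and a ring only partly distorted. It concluded that the transition state would be central.

Now the calculation. The setting, unless another is named: free energy (harmonic, 1 atm), ωB97M-V/def2-TZVP//B3LYP-D3(BJ)/def2-SVP, the gas phase, with a barrier measured from the complex of the two partners.

How high is the climb? One number stands at the start, an 11.3 kcal/mol barrier above the separated molecules, in electronic energy at B3LYP-D3(BJ)/def2-SVP in the gas phase. The calculation then arrives at a 29.8 kcal/mol barrier above the complex of the two partners, in free energy (harmonic, 1 atm) at ωB97M-V/def2-TZVP//B3LYP-D3(BJ)/def2-SVP in the gas phase. The blind forecast of 24.0 kcal/mol for the barrier in free energy (harmonic, 1 atm) above the complex of the two partners at ωB97M-V/def2-TZVP//B3LYP-D3(BJ)/def2-SVP in the gas phase lies 5.8 kcal/mol under the calculated value. The step as a whole carries a -8.1 kcal/mol reaction energy between the minima at the two ends of the path, in free energy (harmonic, 1 atm) at ωB97M-V/def2-TZVP//B3LYP-D3(BJ)/def2-SVP in the gas phase.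

What does bending cost each partner? The electronic distortion energy of partner A at B3LYP-D3(BJ)/def2-SVP in the gas phase, 22.9 kcal/mol, is larger than that of partner B, 16.1 kcal/mol. Against these costs stands an electronic interaction energy of -27.8 kcal/mol between the two distorted partners at the transition state at B3LYP-D3(BJ)/def2-SVP in the gas phase.

Where do the forming bonds stand at the saddle point? The optimised structure has C9-C11 at 2.09 Å at the transition state. The forecast of 2.45 Å for C9-C11 is 0.36 Å longer than the calculated value. The other contact shows C8-C3 at 2.11 Å. The forecast of 2.15 Å for C8-C3 is 0.04 Å longer than the calculated value and counts as a hit. The finished bonds come in at C9-C11 at 1.54 Å at the product end of the path and C8-C3 at 1.57 Å.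

Which way does charge run between the partners? The charges are IAO charges and the bond orders are of Wiberg's kind, in the IAO basis, at B3LYP-D3(BJ)/def2-SVP. Among the orbitals of the separate partners, the gap from the HOMO of partner B to the LUMO of partner A at B3LYP-D3(BJ)/def2-SVP, 4.3 eV, is smaller than the gap from the HOMO of partner A to the LUMO of partner B at B3LYP-D3(BJ)/def2-SVP, 4.6 eV. Partner A has taken up 0.12 e of charge at the transition state, and partner B has given up 0.12 e of charge at the transition state.

How far have the bonds come? The bond order of C9-C11 at the transition state, 0.41, and that of C8-C3, 0.39, are about the same. Around the ring, the structure has a bond order of 1.64 for N1-N2 at the transition state and a bond order of 1.62 for N7-N5. The path has a single stage, and along the path C9-C11 and C8-C3 change together. C9-C11 stands at 44% of its change in bond order at the transition state, and C8-C3 stands at 43% of its change in bond order. The blind forecast that the transition state would be central holds: this is a central transition state.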